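In `c1cc(C[S:6][O:4][CH2:2][C:8]#[CH:5])co1>>c1cc(C[S@:6]([CH:5]=[C:8]=[CH2:2])=[O:4])co1`, C5-S6 has to be made and C2-O4 has to be broken. The step drawn here, read from left to right, is a [2,3]-sigmatropic rearrangement of a propargylic sulfenate to an allenyl sulfoxide.

Start with the reactant: what are you looking at? A furan ring carries a methylene group, and that methylene is bonded to S6. S6 has one other neighbour, O4, and O4 joins it to C2, a second methylene carbon. C2 is bonded to C8, and C8 is triple-bonded to C5, the terminal carbon of the chain, which carries one hydrogen.

Where are the two atoms that must meet? Follow the chain from S6 through O4, C2 and C8, and you arrive at C5. At the saddle point the reacting atoms form a ring of five atoms: S6, O4, C2, C8 and C5.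

What else has to change? Three more bonds are neither made nor broken, but their drawn orders differ between the two sides. C2-C8, a single bond in the reactant, rises to a double bond. O4-S6, also a single bond in the reactant, rises to a double bond. C5-C8, a triple bond in the reactant, is a double bond in the product.

And what is new in the product? C5, C8 and C2 now form an allene, attached through C5 to S6. S6 bears a double-bonded O4 and is drawn with a defined configuration. The furan ring and its methylene group are drawn alike on both sides.

On geometries from B3LYP-D3(BJ)/def2-SVP throughout: electronic energies in the gas phase, with barriers from the reactant at its lowest located minimum. Between B3LYP-D3(BJ)/def2-SVP and B3LYP-D3(BJ)/def2-TZVP this step's barrier moves by -4.2 kcal/mol: from 21.7 kcal/mol to 17.5 kcal/mol. Its class, 42 steps computed alike, has a median of -5.3 kcal/mol for that change, with eight of ten from -6.0 kcal/mol to -4.3 kcal/mol: this step lies over the upper end of that span. What to allow for on a next step of this class computed alike: 1.0 kcal/mol around the barrier at B3LYP-D3(BJ)/def2-SVP with the class's median added, as in eight of ten or more of these steps. This step's own sum, 16.4 kcal/mol, misses its barrier at B3LYP-D3(BJ)/def2-TZVP by 1.1 kcal/mol: more than the allowance; taken as it is, the barrier at B3LYP-D3(BJ)/def2-SVP misses that at B3LYP-D3(BJ)/def2-TZVP by 4.2 kcal/mol; this step is one of the 42 steps counted.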